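`COC(=O)[C:1]1=[CH:6][C@@H:4]2[C:8](=O)[O:2][C@H:3]1[C:9](C(F)F)=[CH:7]2`

Two bridgehead carbons, C3 and C4, are the atoms to read in this reactant. C3 bears the ring oxygen O2, and its neighbours are C1, which holds the methyl ester group, and C9, which holds the difluoromethyl group. C4 bears the carbonyl carbon C8, and its neighbours C6 and C7 each carry one hydrogen. C1 and C6 are joined by a double bond, as are C7 and C9, while the lactone bridge through O2 and C8 spans the two bridgeheads. The reaction in question is `COC(=O)[C:1]1=[CH:6][C@@H:4]2[C:8](=O)[O:2][C@H:3]1[C:9](C(F)F)=[CH:7]2>>COC(=O)[c:1]1[cH:6][cH:4][cH:7][c:9](C(F)F)[cH:3]1.O=[C:8]=[O:2]`. As drawn, from left to right, this step is a retro-Diels-Alder loss of carbon dioxide from the bicyclic adduct of a 2-pyrone and an alkyne. C3-O2 and C4-C8 break in it. The six carbons C1, C6, C4, C7, C9 and C3 remain as a benzene ring with the two groups on it, and C8 and O2 end up in carbon dioxide.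

From these structures the forecaster reasoned that C3-O2 would be the weaker and more polarised bond and would stretch first. Positive character on C3 should draw on conjugation with the C7-C9 double bond, and the ester and difluoromethyl groups should disfavour it slightly. C4-C8 should lag until the carbon dioxide fragment was largely free at the oxygen end. The forecaster pictured a single transition state with no intermediate. Formation of the benzene ring should ease the barrier, and the withdrawing groups should raise it somewhat. The forecaster judged that the transition state would be central.

Now the path itself. Unless something else is named, an energy here is an electronic energy at B3LYP-D3(BJ)/def2-SVP in the gas phase, and a barrier is counted from the minimum at the reactant end of the path. By bond order is meant the Wiberg bond order in the IAO basis, by charge the IAO charge. The two bonds to watch are C4-C8 and C3-O2. 1% into the stretch of the path in which the bonds change, the electronic energy at B3LYP-D3(BJ)/def2-SVP in the gas phase stands at 3.5 kcal/mol above the minimum at the reactant end of the path; C4-C8 is 1.58 Å long (bond order 0.86), C3-O2 is 1.56 Å long (0.83).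

Where on this stretch does the transition state lie? The transition state lies at 35% of the stretch of the path in which the bonds change. The blind forecast that the transition state would be central does not hold: judged by how far the bond changes have come, the transition state is early.

How high is the climb? Its height comes out as a barrier of 19.1 kcal/mol in electronic energy above the minimum at the reactant end of the path at ωB97M-V/def2-TZVP//B3LYP-D3(BJ)/def2-SVP in the gas phase. The path itself shows a barrier of 14.5 kcal/mol in electronic energy above the minimum at the reactant end of the path at B3LYP-D3(BJ)/def2-SVP in the gas phase. The blind forecast of 27.0 kcal/mol for the barrier in electronic energy above the minimum at the reactant end of the path at B3LYP-D3(BJ)/def2-SVP in the gas phase came out 12.5 kcal/mol too high.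

For the two breaking bonds, C3-O2 is half changed at 36% of the stretch of the path in which the bonds change, and C4-C8 is half changed at 48% of that stretch. Concerning the sequence, the blind forecast that C3-O2 would change before C4-C8 along the path has the numbers leaning in its favour: they put C3-O2 ahead, though not by enough on every measure for a firm call. The forecast that the path would run in one stage holds: along the path the bonds change in one stage.

The same two bonds, C4-C8 and C3-O2, are the ones to read once more on the far side of the saddle point. 97% into the stretch of the path in which the bonds change, the electronic energy at B3LYP-D3(BJ)/def2-SVP in the gas phase stands at 24.1 kcal/mol below the minimum at the reactant end of the path; C4-C8 is 2.39 Å long (bond order 0.07), C3-O2 is 2.34 Å long (0.03). At 97% of that stretch the path is not yet at its end: the energy there lies 28.7 kcal/mol above the minimum at the product end of the path. The calculation gives a reaction energy of -52.8 kcal/mol in electronic energy between the minima at the two ends of the path at B3LYP-D3(BJ)/def2-SVP in the gas phase.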